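In `C[N+:9]([C-:4](c1cccc(C#N)c1)[CH:2]=[CH2:3])=[CH2:7]>>C[N:9]1[C:4](c2cccc(C#N)c2)=[CH:2][CH2:3][CH2:7]1` one bond has to be made, C7-C3, and none has to be broken outright, while three other bonds between the labelled atoms change their order. The step drawn here, read from left to right, is a 1,5-electrocyclisation of a C-vinyl azomethine ylide. The reactant is an open-chain molecule, neutral overall, whose reacting atoms run in the sequence C7, N9, C4, C2, C3. It carries a formal positive charge on N9 and a formal negative charge on C4. Both ends of this chain are methylene groups: C7 is joined to N9 by a double bond, and C3 is joined to C2 by a double bond. N9 bears a methyl group as its third substituent, and this group stays on N9 throughout. C4 bears no hydrogen; besides N9 and C2 it carries a phenyl ring, and that ring has a cyano group in the meta position relative to C4. C2 is a carbon with one hydrogen, standing between C4 and C3. The two methylene ends are the atoms that meet: C7-C3 forms. N9-C7 drops to a single bond, C2-C3 drops to a single bond, and C4-C2 rises to a double bond. The product is a five-membered ring containing one nitrogen, with no formal charges left on any atom. Its new features are the carbon-carbon bond that closes the ring and the double bond that now carries the cyanophenyl group on C4 and the one remaining hydrogen on C2. Both barriers are electronic energies in the gas phase, counted from the reactant at its lowest located minimum, on geometries from B3LYP-D3(BJ)/def2-SVP. Between M06-2X/def2-TZVP and ωB97M-V/def2-TZVP this step's barrier moves by -2.1 kcal/mol: from 11.7 kcal/mol to 9.6 kcal/mol. The class's own record, 93 steps computed alike: a median move of -1.6 kcal/mol, eight of ten from -2.4 kcal/mol to -1.4 kcal/mol: this step lies inside that span. In eight of ten or more of these steps the class's median, added to the barrier at M06-2X/def2-TZVP, gave the barrier at ωB97M-V/def2-TZVP to within 0.8 kcal/mol: on a next step of the class computed alike allow for that much. On this step itself 11.7 kcal/mol with the median added gives 10.1 kcal/mol, 0.5 kcal/mol from the 9.6 kcal/mol at ωB97M-V/def2-TZVP: within that allowance; without the median added the miss is 2.1 kcal/mol; this step is one of the 93 steps counted.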